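`CO[C@:3]12[CH:7]=[CH:4][C@H:11]([C:5](=O)[O:9]1)[C:6](C)=[C:2]2OC`

The reacting bonds start at two bridgehead carbons. C3 carries a methoxy group and the ring oxygen O9, and C11 carries one hydrogen and the carbonyl carbon C5 of the lactone. Three bridges link these two carbons: O9 with C5, then C7 with C4 joined by a double bond, and C2 with C6 joined by a double bond. Next to C3, C2 bears another methoxy group, and C6 bears a methyl group. The step as drawn is `CO[C@:3]12[CH:7]=[CH:4][C@H:11]([C:5](=O)[O:9]1)[C:6](C)=[C:2]2OC>>CO[c:3]1[cH:7][cH:4][cH:11][c:6](C)[c:2]1OC.O=[C:5]=[O:9]`. The step drawn here, read from left to right, is a retro-Diels-Alder loss of carbon dioxide from the bicyclic adduct of a 2-pyrone and an alkyne. The bonds that break are C11-C5 and C3-O9, and C5 leaves with O9 as carbon dioxide. The carbon ring that remains has six members. In the product it is aromatic, with the methoxy groups still on C3 and C2 and the methyl group still on C6.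

From the structures one would expect the new aromatic ring and the carbon dioxide each to add to the driving force. The forecaster reasoned that C3-O9 could break ahead of C11-C5 in an asynchronous transition state. The forecaster thought that the methoxy group on C3 would stabilize developing positive character there, and that O9 and the carbonyl oxygen would take up the negative character. The methoxy group on C2 and the methyl group on C6 were expected to lower the barrier slightly further. Part of the stabilization of the new ring should already be felt at the transition state.

Throughout, the level is ωB97M-V/def2-TZVP//B3LYP-D3(BJ)/def2-SVP in the gas phase and the energies are given in electronic energy, unless something else is named; a barrier is counted from the reactant at its lowest located minimum. The calculation finds a 12.4 kcal/mol barrier in electronic energy above the reactant at its lowest located minimum at ωB97M-V/def2-TZVP//B3LYP-D3(BJ)/def2-SVP in the gas phase. The blind forecast of 27.0 kcal/mol for the barrier in electronic energy above the reactant at its lowest located minimum at ωB97M-V/def2-TZVP//B3LYP-D3(BJ)/def2-SVP in the gas phase came out 14.6 kcal/mol too high. Zero-point energy comes next, with an 11.2 kcal/mol barrier in electronic energy with zero-point energy above the reactant at its lowest located minimum at ωB97M-V/def2-TZVP//B3LYP-D3(BJ)/def2-SVP in the gas phase. The enthalpy of activation is the enthalpy difference between the saddle point and the reactant, which is the electronic energy difference plus the zero-point and thermal energy terms and the pressure-volume term. Enthalpy brings an 11.3 kcal/mol barrier in enthalpy above the reactant at its lowest located minimum at ωB97M-V/def2-TZVP//B3LYP-D3(BJ)/def2-SVP in the gas phase. Free energy shows a 10.9 kcal/mol barrier in free energy (harmonic, 1 atm) above the reactant at its lowest located minimum at ωB97M-V/def2-TZVP//B3LYP-D3(BJ)/def2-SVP in the gas phase. For the low modes the step has an 11.0 kcal/mol barrier in free energy (low modes after Grimme, 1 atm) above the reactant at its lowest located minimum at ωB97M-V/def2-TZVP//B3LYP-D3(BJ)/def2-SVP in the gas phase. The standard state comes last, with a 10.9 kcal/mol barrier in free energy (harmonic, 1 M) above the reactant at its lowest located minimum at ωB97M-V/def2-TZVP//B3LYP-D3(BJ)/def2-SVP in the gas phase. Its partner for the low modes is an 11.0 kcal/mol barrier in free energy (low modes after Grimme, 1 M) above the reactant at its lowest located minimum at ωB97M-V/def2-TZVP//B3LYP-D3(BJ)/def2-SVP in the gas phase.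

The path ends with a -44.5 kcal/mol reaction energy in electronic energy between the minima at the two ends of the path at ωB97M-V/def2-TZVP//B3LYP-D3(BJ)/def2-SVP in the gas phase. The geometry level gives a -50.9 kcal/mol reaction energy in electronic energy between the minima at the two ends of the path at B3LYP-D3(BJ)/def2-SVP in the gas phase. The separated products give a -38.9 kcal/mol reaction energy in electronic energy between the separate, relaxed molecules of the two sides at ωB97M-V/def2-TZVP//B3LYP-D3(BJ)/def2-SVP in the gas phase. The blind forecast of -52.0 kcal/mol for the reaction energy in electronic energy between the separate, relaxed molecules of the two sides at ωB97M-V/def2-TZVP//B3LYP-D3(BJ)/def2-SVP in the gas phase came out 13.1 kcal/mol too low.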